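I start with what is drawn: `COC[C:6]([CH2:1][CH2:7][CH:8]=[CH2:2])=[CH2:3]`. C6 carries three things: a methoxymethyl group, the methylene C3 by a double bond, and the methylene C1 by a single bond. C1 is joined to C7, C7 to C8, and C8 ends in the methylene C2. That makes two alkenes linked by a chain of two saturated carbons. The ether oxygen sits one carbon away from C6 and touches none of the reacting atoms.

Now the bonds. C2-C3 forms. C7-C1 breaks. C1-C6 rises to a double bond and C6-C3 drops to a single bond. C8-C7 rises to a double bond and C2-C8 drops to a single bond. The reacting atoms form a ring of six atoms at the saddle point, and its shape is a boat. I write down the product: `COC[C:6](=[CH2:1])[CH2:3][CH2:2][CH:8]=[CH2:7]`. Without its labels it reads `C=CCCC(=C)COC`, the same string as the reactant.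

What would one expect before any number? The forecaster reasoned that both sides are the same molecule, so the two sides should lie level in energy. For the climb, the forecaster pictured the two allyl parts lying eclipsed over one another in the boat. It reasoned that this arrangement brings repulsion between the central carbons and an unfavourable orbital interaction, so the boat path should cost more than the staggered chair. The forecaster thought the methoxymethyl group on C6 would trim the climb slightly, as an alkyl-type group would. The oxygen was expected to add only a minor inductive effect.

I need an energy now, so I fix the convention: what follows is electronic energy at ωB97M-V/def2-TZVP on geometries from B3LYP-D3(BJ)/def2-SVP in the gas phase wherever nothing else is named, with each barrier counted from the reactant at its lowest located minimum. On the balance of the two sides, the blind forecast of 0.0 kcal/mol for the reaction energy in electronic energy between the separate, relaxed molecules of the two sides at ωB97M-V/def2-TZVP//B3LYP-D3(BJ)/def2-SVP in the gas phase came out exactly right, which counts as a hit. For the climb the calculation finds a 44.9 kcal/mol barrier in electronic energy above the reactant at its lowest located minimum at ωB97M-V/def2-TZVP//B3LYP-D3(BJ)/def2-SVP in the gas phase. The blind forecast of 43.0 kcal/mol for the barrier in electronic energy above the reactant at its lowest located minimum at ωB97M-V/def2-TZVP//B3LYP-D3(BJ)/def2-SVP in the gas phase came out 1.9 kcal/mol too low, which counts as a hit.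

From where do I count? A second starting point exists, and it yields a 44.2 kcal/mol barrier in electronic energy above the minimum at the reactant end of the path at ωB97M-V/def2-TZVP//B3LYP-D3(BJ)/def2-SVP in the gas phase.

Next I keep the geometries and change the level: with the saddle point and the minima on both sides kept as optimised at B3LYP-D3(BJ)/def2-SVP, the barrier in electronic energy above the reactant at its lowest located minimum in the gas phase comes to 38.4 kcal/mol at B3LYP-D3(BJ)/def2-SVP, 38.1 kcal/mol at B3LYP-D3(BJ)/6-31G(d), 43.0 kcal/mol at M06-2X/def2-TZVP, 39.9 kcal/mol at PBE0-D3(BJ)/def2-TZVP and 44.9 kcal/mol at ωB97M-V/def2-TZVP. Against the geometry's own level, in electronic energy in the gas phase, the change from B3LYP-D3(BJ)/def2-SVP to M06-2X/def2-TZVP//B3LYP-D3(BJ)/def2-SVP raises the barrier, counted from the reactant at its lowest located minimum, by 4.5 kcal/mol. Likewise, in electronic energy in the gas phase, the change from B3LYP-D3(BJ)/def2-SVP to PBE0-D3(BJ)/def2-TZVP//B3LYP-D3(BJ)/def2-SVP raises the barrier, counted from the reactant at its lowest located minimum, by 1.4 kcal/mol. With the other basis set, in electronic energy in the gas phase, the change from B3LYP-D3(BJ)/def2-SVP to B3LYP-D3(BJ)/6-31G(d)//B3LYP-D3(BJ)/def2-SVP moves the barrier, counted from the reactant at its lowest located minimum, by 0.3 kcal/mol, which counts as about the same.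

The medium is what remains. For acetonitrile, going from the gas phase to the SMD (solvation model based on density) continuum model of acetonitrile at B3LYP-D3(BJ)/def2-SVP, in electronic energy, moves the barrier, counted from the reactant at its lowest located minimum, by 0.4 kcal/mol, which counts as about the same. For toluene, going from the gas phase to the SMD (solvation model based on density) continuum model of toluene at B3LYP-D3(BJ)/def2-SVP, in electronic energy, moves the barrier, counted from the reactant at its lowest located minimum, by 0.3 kcal/mol, which counts as about the same.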